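`C[Se:8]c1ccc(F)cc1.C1CC1[C:9](=[O:2])[O:6][OH:1]`

The selenide has a methyl group and a para-fluorophenyl ring on its selenium atom Se8, and the peracid has a cyclopropyl ring on its carbonyl carbon C9, which carries the doubly bonded O2 and the peroxy oxygen O6; O6 is joined to O1, and O1 bears the hydrogen H1. The step as drawn is `C[Se:8]c1ccc(F)cc1.C1CC1[C:9](=[O:2])[O:6][OH:1]>>C[Se@:8](c1ccc(F)cc1)=[O:1].C1CC1[C:9]([OH:2])=[O:6]`. As drawn, from left to right, this step is an oxidation of a selenide to the selenoxide by a peracid. The product side holds methyl para-fluorophenyl selenoxide and cyclopropanecarboxylic acid, and Se8 in the selenoxide is drawn with a defined configuration. The new bonds are Se8-O1 and H1-O2. The bonds that are gone are O1-H1 and O1-O6. O1, a peroxy oxygen on the reactant side, is the selenoxide oxygen on the product side, drawn doubly bonded to Se8. Se8 and O1 belong to separate molecules on the reactant side and to one molecule on the product side, whereas O1 and O6 belong to one molecule on the reactant side and to separate molecules on the product side. On the product side the former H1 stands on O2, the carbonyl oxygen of the peracid, and O2 is the hydroxyl oxygen of the acid. C9-O2 drops to a single bond. O6-C9 rises to a double bond, and O6 is the carbonyl oxygen of the acid. Both reaction energies are taken between the separate, relaxed molecules of the two sides, the reactant side's energy being taken off the product side's; in this class two molecules become two others; energies, geometries and harmonic frequencies alike come from B3LYP-D3(BJ)/def2-SVP, gas phase. A correction of -0.3 kcal/mol leads from this step's reaction energy of -25.0 kcal/mol in electronic energy to -25.3 kcal/mol with zero-point energy. The correction is a change in zero-point energy, the energy that every vibration keeps even at absolute zero: the product side's zero-point energy less the reactant side's. For the 2,488 computed steps of whatever class in which two molecules become two others, the largest with 24 non-hydrogen atoms, the corrections have their median at +1.2 kcal/mol; -0.2 kcal/mol to +1.8 kcal/mol holds four in five; a step of an unknown class can go by the rule by the count of molecules: its electronic reaction energy alone, with a margin of 1.8 kcal/mol. A step run backwards has the opposite correction, though, so that estimate holds only for steps like those counted. Counting this class alone, 48 steps give a median correction of -0.3 kcal/mol, four in five between -0.5 kcal/mol and -0.1 kcal/mol; this step's own correction lies inside that range. With the class known, take 0.3 kcal/mol off a further step's electronic reaction energy to get the one with zero-point energy, with a margin of 0.2 kcal/mol, that range's farthest reach from its median, which covers at least four in five of the counted steps; a margin here is on the correction alone, not on the reaction energy's own accuracy; this class's margin exceeds half of its median correction (0.2 kcal/mol against 0.3 kcal/mol): four in five counted steps are corrected the same way, by anything from -0.5 kcal/mol to -0.1 kcal/mol, so the class's rule gives the sign rather than the amount. This step by the count of molecules: -25.0 kcal/mol unchanged, against -25.3 kcal/mol from the calculation, a gap of 0.3 kcal/mol, inside the count's margin of 1.8 kcal/mol. The class's rule on this step: -25.0 kcal/mol less 0.3 kcal/mol gives -25.3 kcal/mol, which is the computed value to the tenth; of the two the class's rule lands nearer.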